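Picture yourself handed two drawings and nothing else. The forecaster thought first of a cycloaddition in which the five-membered ring supplies four carbons and one double bond of the six-membered ring supplies two. Before we go on, let us fix the names: partner A is `Br[c:1]1[cH:9][cH:5][cH:2]o1`, which bears C1, C2, C5 and C9, and partner B is `O=C1C=CC(=O)[C:3](F)=[CH:7]1`, which bears C3 and C7. As drawn, C1 carries the bromine and C2 a hydrogen, and both are joined to the ring oxygen. C3 carries the fluorine and C7 a hydrogen. The bonds C1-C7 and C2-C3 form, and the oxygen stays as a bridge in the product `O=C1C=CC(=O)[C@@]2(F)[C@@H]1[C@]1(Br)C=C[C@H]2O1`.

How did the reasoning go on from there? The forecaster reasoned that two carbonyl groups and a fluorine should leave the quinone partner poor in electrons, so that electron flow would run toward it from the furan partner. It reasoned that the unsubstituted carbon next to oxygen should be the more nucleophilic end of the four-carbon unit. The fluorine-bearing carbon was thought to be the better electrophilic site. The forecaster therefore expected unequal forming bonds, with C2-C3 expected to be the shorter and C1-C7 expected to be the longer. For the barrier, the forecaster argued that the stabilisation of the furan ring would have to be given up, and it thought that the carbonyl groups and the fluorine should offset part of that cost. On the position of the saddle point, the forecaster judged that the readiness of the furan partner to react would be balanced by the need to distort its flat ring, so that the transition state should be central.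

Now to the calculation, and geometry comes before energy. The reacting atoms form a ring of six atoms at the exo saddle point. What about the bromine-bearing end? The optimised structure has C1-C7 measuring 2.29 Å at the transition state. On this distance, the forecast of 2.35 Å for C1-C7 was 0.06 Å too long, which counts as a hit. And the fluorine-bearing end? There you find C2-C3 measuring 1.93 Å. The forecast of 2.15 Å for C2-C3 was 0.22 Å too long.

Lengths tell you where the atoms are; bond orders tell you how much bonding there is. A word on definitions: bond orders are Wiberg bond orders in the IAO basis and charges are IAO charges, at B3LYP-D3(BJ)/def2-SVP. With that settled, C1-C7 has covered 38% of the way to its product bond order at the transition state, while C2-C3 has covered 57% of the way to its product bond order. Within the two partners, the saddle point shows a bond order of 1.60 for C9-C5 and a bond order of 1.27 for C7-C3. Averaging is the next thing to ask for, and on average the two forming bonds stand at 47% of their change in bond order. As to where the saddle point lies on the path, the blind forecast that the transition state would be central holds: the saddle point is central.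

How high is the climb? You need a convention before any energy makes sense: energies are given in electronic energy at ωB97M-V/def2-TZVP//B3LYP-D3(BJ)/def2-SVP in the gas phase, unless something else is named, and a barrier is counted from the separated molecules. On the other side of the saddle point, the adduct comes with a -11.2 kcal/mol reaction energy in electronic energy between the separate, relaxed molecules of the two sides at ωB97M-V/def2-TZVP//B3LYP-D3(BJ)/def2-SVP in the gas phase. For the climb itself the computed result is a 17.9 kcal/mol barrier in electronic energy above the separated molecules at ωB97M-V/def2-TZVP//B3LYP-D3(BJ)/def2-SVP in the gas phase. Set against that value, the blind forecast of 18.0 kcal/mol for the barrier in electronic energy above the separated molecules at ωB97M-V/def2-TZVP//B3LYP-D3(BJ)/def2-SVP in the gas phase was 0.1 kcal/mol too high, which counts as a hit.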